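`CC(=O)O[C@@H:1]1[C:8](=O)[CH:7]=[C:2]1c1ccccc1`

A: Both members are drawn with a four-membered ring. In each, C1 and C7 flank C2, which carries a phenyl group, and C8 is a carbonyl carbon. The acetoxy member `CC(=O)O[C@@H:1]1[C:8](=O)[CH:7]=[C:2]1c1ccccc1` has an ester oxygen bound to C1, and the 1,3-dioxolan-2-yl member `O=C1C=C(c2ccccc2)[C@H]1C1OCCO1` has a ring carbon bound there.

B: Which bonds change?

A: C8-C1 breaks, C2-C1 rises to a double bond, C8-C7 rises to a double bond, and C7-C2 drops to a single bond. The varied group stands on C1, an atom that loses a bond.

B: What would one expect from the structures alone?

A: The forecaster reasoned that the oxygen on C1 would lend its lone pairs to the stretching C8-C1 bond during outward rotation. The two oxygens of the 1,3-dioxolan-2-yl group were thought to stand one atom too far away to donate into that bond. The forecaster expected the acetoxy member to have the lower barrier, and it guessed a figure for the gap.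

B: On to the energies.

A: The level is ωB97M-V/def2-TZVP//B3LYP-D3(BJ)/def2-SVP in the gas phase and the energies are given in electronic energy, unless something else is named; a barrier is counted from the reactant at its lowest located minimum. The blind forecast that the acetoxy member would have the lower barrier holds: the barrier in electronic energy above the reactant at its lowest located minimum at ωB97M-V/def2-TZVP//B3LYP-D3(BJ)/def2-SVP in the gas phase for the 1,3-dioxolan-2-yl member, 28.6 kcal/mol, is higher than that for the acetoxy member, 26.9 kcal/mol. On the margin, the blind forecast of 4.0 kcal/mol for the gap by which the acetoxy member would lie below the other, both barriers taken in electronic energy above the reactant at its lowest located minimum at ωB97M-V/def2-TZVP//B3LYP-D3(BJ)/def2-SVP in the gas phase, came out 2.3 kcal/mol too large.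

B: And from one member to the other?

A: In the calculation, the barrier in electronic energy above the reactant at its lowest located minimum at ωB97M-V/def2-TZVP//B3LYP-D3(BJ)/def2-SVP in the gas phase of the acetoxy member lies 1.7 kcal/mol below that of the 1,3-dioxolan-2-yl member.

B: Now the transition states. The varied group sits on C1. What length does C8-C1 reach?

A: The acetoxy member shows a C8-C1 distance of 2.10 Å at the transition state of the acetoxy member, and the 1,3-dioxolan-2-yl member shows a C8-C1 distance of 2.13 Å at the transition state of the 1,3-dioxolan-2-yl member. The bond orders are of Wiberg's kind, in the IAO basis, at B3LYP-D3(BJ)/def2-SVP.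

B: How far has C8-C1 come?

A: The share of its change in bond order that C8-C1 has made at the transition state of the 1,3-dioxolan-2-yl member, 58%, and that at the transition state of the acetoxy member, 58%, are about the same. Along the path, the transition state is central in both members.

B: Where does the step end?

A: The reaction energy in electronic energy between the separate, relaxed molecules of the two sides at ωB97M-V/def2-TZVP//B3LYP-D3(BJ)/def2-SVP in the gas phase for the 1,3-dioxolan-2-yl member, 2.4 kcal/mol, and that for the acetoxy member, 3.1 kcal/mol, are about the same.

B: Is there a second pair of barriers?

A: The barrier in electronic energy above the reactant at its lowest located minimum at B3LYP-D3(BJ)/def2-SVP in the gas phase for the acetoxy member, 23.6 kcal/mol, is lower than that for the 1,3-dioxolan-2-yl member, 26.6 kcal/mol.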